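Start with what you can read off the drawing. In the ketene `CC(C)[CH:7]=[C:3]=O`, C7 carries an isopropyl group and one hydrogen, and it is double-bonded to C3, which in turn is double-bonded to its oxygen. In the aldehyde `CC(C)[CH:4]=[O:5]`, the carbonyl carbon C4 also carries an isopropyl group and one hydrogen, and O5 is double-bonded to it. So each carbon that must join the other has an isopropyl group on it. The product `CC(C)[C@@H]1OC(=O)[C@H]1C(C)C` contains a four-membered ring.

Which bonds have to change? Compare the two sides and you find that two bonds form: C7-C4 and C3-O5. C7-C3 drops to a single bond, and so does C4-O5. The oxygen on C3 stays where it is, as the carbonyl oxygen of the ring.

What would you predict from these structures alone? The forecaster reasoned that C3 would be the electrophilic site and that O5 would be the nucleophile. It reasoned that C7 would be the electron-rich end and would have to pair with C4. From that one would expect C3-O5 to change before C7-C4. The forecaster pictured a path in two stages through a single saddle. It concluded that the transition state would be central, with one bond nearly made while the other would have barely begun. The forecaster reasoned that the isopropyl groups should temper the electrophilic pull at C4, and it inferred a figure for the barrier from that.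

Now follow the reaction from the reactant end, and let the calculation speak. What follows is electronic energy at B3LYP-D3(BJ)/def2-SVP in the gas phase wherever nothing else is named, with each barrier counted from the complex of the two partners. For the bonds, bond orders are Wiberg bond orders in the IAO basis.

How high is the saddle point? The calculation gives a 23.1 kcal/mol barrier in electronic energy above the complex of the two partners at B3LYP-D3(BJ)/def2-SVP in the gas phase, and beside it stands a 25.4 kcal/mol barrier in electronic energy above the complex of the two partners at ωB97M-V/def2-TZVP//B3LYP-D3(BJ)/def2-SVP in the gas phase. On the height of the climb, the blind forecast of 33.0 kcal/mol for the barrier in electronic energy above the complex of the two partners at B3LYP-D3(BJ)/def2-SVP in the gas phase lies 9.9 kcal/mol over the calculated value.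

Where along the path does the saddle point lie? The transition state comes at 34% of the stretch of the path in which the bonds change. For its position, the blind forecast that the transition state would be central does not hold: judged by how far the bond changes have come, the transition state is early.

Go on toward the product end and keep your eye on the two new bonds. How long are they in the middle of the stretch, what bond orders do they carry, and where does the energy stand? At 50% of the stretch of the path in which the bonds change the electronic energy at B3LYP-D3(BJ)/def2-SVP in the gas phase is 18.5 kcal/mol above the complex of the two partners, with C7-C4 at 2.20 Å (bond order 0.58), C3-O5 at 1.50 Å (0.78).

Now move to the far end of the stretch and look at the same two bonds once more. At 97% of that stretch the energy is -10.9 kcal/mol, with C7-C4 at 1.65 Å (bond order 0.93), C3-O5 at 1.38 Å (1.00).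

How many stages does the whole path have? The blind forecast that the path would run in two stages does not hold: the path runs in one stage.

That leaves one question for you to ask of the two new bonds: does one of them change before the other? The forecast that C3-O5 would change before C7-C4 along the path has the numbers leaning for it: they put C3-O5 ahead, though not by enough on every measure for a firm call.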